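`CC[N+:10](=[CH2:3])[C-:2](C)[CH:1]=[C:9](C)[CH3:7]>>CC[N:10]([CH3:3])/[C:2](C)=[CH:1]\[C:9](C)=[CH2:7]`

`C[C-:2]([N+:10](c1cccnc1)=[CH2:3])[CH:1]=[C:9](C)[CH3:7]>>C/[C:2]([N:10](c1cccnc1)[CH3:3])=[CH:1]/[C:9](C)=[CH2:7]`

Read from left to right, both reactions drawn here are of one class: each is a [1,6] shift of hydrogen from a methyl group, cis to the dipole on the far carbon of the vinyl group, to the methylene end of a vinyl azomethine ylide, giving an N-methyl-1-aminodiene.

One change between the two structures: the group on N10 is ethyl in the ethyl member and 3-pyridyl in the 3-pyridyl member. Everything else is the same atom for atom, and what I note here goes for both members. Each reactant is a vinyl azomethine ylide. N10 carries the positive formal charge, a double bond to the methylene carbon C3 and a single bond to C2. C2 carries the negative formal charge and a methyl group, and it is bonded to C1 of the vinyl unit. C1 is double-bonded to C9, and C9 bears two methyl groups, one of them C7, the carbon that holds H7. In the reaction, H7-C3 forms and H7-C7 breaks. C7-C9 and C1-C2 each rise to a double bond, while C9-C1 and N10-C3 each drop to a single bond. The changed group sits on N10, which gains and loses no bond as drawn; N10 is next to C3, the atom that takes up H7. Each product is a neutral diene with double bonds at C1-C2 and C7-C9. N10 stands on C2 and keeps its ethyl or 3-pyridyl group, and C3 is now a methyl group on N10.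

Gaps of 1.0 kcal/mol or less are left uncalled; for either member a barrier is the height above the reactant at its lowest located minimum; the kind of energy and the medium stay the same throughout: electronic energy, in the gas phase; each structure is the one optimised at B3LYP-D3(BJ)/def2-SVP, whatever the level of its energy.

The barriers at B3LYP/def2-SVP are 7.5 kcal/mol for the ethyl member and 4.2 kcal/mol for the 3-pyridyl member; the gap is 3.3 kcal/mol, and the lower barrier is the 3-pyridyl member's.

The ethyl member comes to a barrier of 6.7 kcal/mol at B3LYP-D3(BJ)/def2-SVP, the 3-pyridyl member to one of 5.1 kcal/mol, a gap of 1.6 kcal/mol with the 3-pyridyl member as the lower.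

With the change of level the ethyl member's barrier moves by -0.8 kcal/mol and the 3-pyridyl member's by +0.9 kcal/mol; the gap between the two, counted as the 3-pyridyl member's barrier less the ethyl member's, changes from -3.3 kcal/mol to -1.6 kcal/mol, by 1.7 kcal/mol.

With 80 pairs of 81 reactions of this class counted, a barrier's move has a median size of 1.1 kcal/mol, a gap's move one of 0.3 kcal/mol, and eight of ten gaps move by no more than 0.9 kcal/mol; 47 of the pairs have a gap that is called at B3LYP/def2-SVP: at B3LYP-D3(BJ)/def2-SVP the order is kept in 39 of these, turned round in none and too close to call in 8; this pair is among those counted.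

When a further pair of the class is taken up, the gap at B3LYP/def2-SVP stands for the gap at B3LYP-D3(BJ)/def2-SVP, give or take 0.9 kcal/mol in eight cases of ten; the barriers themselves move at least twice as far: 1.1 kcal/mol in the median against 0.3 kcal/mol; how true either level is lies outside these numbers.

For this pair the gap's move is 1.7 kcal/mol: beyond the 0.9 kcal/mol that covers eight cases of ten; the order of the two holds, with the 3-pyridyl member the lower at B3LYP/def2-SVP as at B3LYP-D3(BJ)/def2-SVP.

How often such an estimate holds was counted on some computed cases of the class; for further cases it may hold less often.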